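The forecaster could see the drawn structures and the two bonds that change, and could see none of the calculated numbers. The reaction as drawn is `C(COc1n[c:1]([Cl:2])nc(N2CCN(c3ccc(N4C[C@@H](OC4=O)CNC(C)=O)cc3F)CC2)n1)C.n1[n-:3]ccc1>>C1CN(CCN1c1ccc(N2C[C@H](CNC(=O)C)OC2=O)cc1F)c1n[c:1](nc(n1)OCCC)-[n:3]1cccn1.[Cl-:2]`. The step is an attack of an anionic nucleophile on a halogen-bearing aromatic carbon. The ring that bears the chlorine has six atoms, three of them nitrogen. C1 carries the chlorine and has a ring nitrogen on each side. N3 is the pyrazolide nitrogen with the formal negative charge. C1-N3 forms and C1-Cl2 breaks, giving chloride as the second product.

The forecaster reasoned that the two ring nitrogens beside C1 would hold the incoming negative charge. The forecaster thought that the alkoxy and piperazinyl groups would donate electron density into the ring and make it somewhat less electrophilic. The forecaster judged that pyrazolide would be a delocalised, fairly stabilised anion and only a moderate nucleophile. It expected any tetrahedral adduct to be very shallow or absent. The forecaster pictured the nucleophile entering and chloride departing at about the same time, with the transition state near the middle of the exchange. It expected C1-N3 to be clearly longer than a normal single bond at that point. It expected C1-Cl2 to be clearly stretched, since negative charge should be building on the ring and the chlorine. The forecaster argued that the donor groups and the stabilised anion would cost some energy. It reasoned that the electrostatic binding of the two partners in the gas phase would cost some as well.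

Now to the calculation: gas-phase electronic energy is meant, counted from the two partners' complex. OrbMol v2 (a neural network potential) provided the geometries and energies. How high is the climb? The computation returns a barrier of 7.9 kcal/mol. The blind guess of 8.0 kcal/mol for the barrier turned out 0.1 kcal/mol too high. For the step as a whole, the numbers come to a -26.7 kcal/mol reaction energy, from start to end of the path, the products staying together as one complex. The barrier counts from a single arrangement and conformer of the partners, and a lower one is not ruled out.

Next, the two bonds. Wiberg bond orders and charges come from GFN2-xTB. Take the new bond: the computed saddle point shows C1-N3 at 2.10 Å at the saddle. The guess of 1.93 Å for C1-N3 turned out 0.17 Å too short. The same structure carries C1-N3 with a bond order of 0.32. For comparison, the calculation shows C1-N3 of length 1.41 Å in the path's last minimum. As for the two partners, the pyrazolide has given up electron density at the saddle point, and the substrate has taken up electron density at the transition state.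

For the bond that breaks, the optimised structures show C1-Cl2 at 1.74 Å at the reactant end. Beside that stand C1-Cl2 with a bond order of 0.92 at the saddle point and C1-Cl2 measuring 1.76 Å at the transition state. The guess of 1.95 Å for C1-Cl2 was 0.19 Å too long. The transition state lies earlier in the exchange than the forecaster pictured, with the nucleophile's entry running ahead of chloride's departure. The potential imitates ωB97M-V with def2-TZVPD. To agree with DFT on like steps, the energy of the saddle point was lowered by three tenths of a kcal/mol.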